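Student: Which groups sit at the reacting atoms of this step, and which bonds change?

Tutor: Start with the drawing: `C=CC[N+:8](=[CH2:9])[O-:5].N#C/[CH:2]=[CH:1]\C#N>>C=CC[N:8]1[CH2:9][C@@H:2](C#N)[C@@H:1](C#N)[O:5]1`. As drawn, from left to right, this step is a 1,3-dipolar cycloaddition of a nitrone to an alkene. In the nitrone, N8 carries a formal positive charge and O5 a formal negative charge. N8 is double-bonded to C9, singly bonded to O5, and bears a three-carbon chain that ends in a terminal carbon-carbon double bond. C9 is a methylene end, with two hydrogens as its only substituents. O5 is bonded to N8 alone. In the alkene, C1 and C2 are joined by the double bond, and each holds one hydrogen and one cyano group, the two cyano groups standing cis to each other as drawn. Two bonds form: C9-C2 joins the methylene end to one alkene carbon, and O5-C1 joins the oxygen to the other. C9-N8 drops to a single bond, and C2-C1 drops to a single bond. The product is a five-membered ring of N8, C9, C2, C1 and O5, and N8 and O5 carry no formal charge there. C1 and C2 are stereocentres in it.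

Every barrier is taken from the separated molecules; a solvent model enters by single points alone, on the geometries optimised in the gas phase; the barriers told here are electronic energies, all at B3LYP-D3(BJ)/def2-SVP. The transition state computed for this step is the exo one; the endo one lies lower in energy. For this step a barrier of 2.2 kcal/mol in the gas phase stands beside one of 2.4 kcal/mol in a conductor-like polarizable continuum model of toluene: the change of medium shifts the barrier by +0.2 kcal/mol. Taking the 489 counted steps of the class together, the shift of the barrier has +1.6 kcal/mol as its median and +0.9 kcal/mol to +2.4 kcal/mol as the span of eight in ten; this step, itself counted, lies below that span. When a further step of the class is taken up, add 1.6 kcal/mol to the value in the gas phase, and the result estimates that step's barrier in the conductor-like model of toluene, the margin being 0.8 kcal/mol, the span's greatest distance from the median; the margin is on the shift alone, not on how true the continuum model is. For the step at hand, 2.2 kcal/mol plus 1.6 kcal/mol gives 3.8 kcal/mol; computed in the conductor-like model of toluene, the barrier is 2.4 kcal/mol, so that 1.4 kcal/mol lies between the two, outside the margin; had nothing been added, only 0.2 kcal/mol would lie between the two: this step is served better without the rule.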